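`C[C@:8]1(c2cccc(C#N)c2)[CH:9]=[CH:6][O:3]1`

The bonds to be made and broken lie among four atom pairs, O3-C8, O3-C6, C9-C8 and C6-C9, in `C[C@:8]1(c2cccc(C#N)c2)[CH:9]=[CH:6][O:3]1>>C/[C:8](c1cccc(C#N)c1)=[CH:9]/[CH:6]=[O:3]`.

As drawn, from left to right, this step is a four-electron ring opening of a 2H-oxete.

What is the reactant? It is a four-membered ring of one oxygen and three carbons. O3 is bonded to C6 and to C8, and C9 links C6 to C8. C6 and C9 share the ring's double bond, and each of them bears one hydrogen.

What does C8 carry? It is the saturated carbon of the ring, and beyond its ring bonds to O3 and C9 it bears a methyl group and a phenyl ring with a cyano group in the meta position. These four substituents are all different, and C8 is drawn as a stereocentre with a defined configuration.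

Which bond breaks? O3-C8 breaks, and the four-membered ring opens into a chain running from C8 through C9 and C6 to O3. No bond forms between atoms that were unbonded in the reactant.

What happens to the other three bonds? C6-C9 drops to a single bond. O3-C6 rises to a double bond, and C9-C8 rises to a double bond.

What is new in the product? The product `C/[C:8](=[CH:9]/[CH:6]=[O:3])c1cccc(C#N)c1` is an open-chain aldehyde: C6 now bears O3 as its carbonyl oxygen, and C8, with its methyl group and its cyano-substituted phenyl ring, is now an alkene carbon.

Both barriers count from the reactant at its lowest located minimum, at B3LYP-D3(BJ)/def2-SVP in the gas phase, with geometries and harmonic frequencies of that level; in this class one molecule passes through the saddle point. Zero-point energy is what a molecule's vibrations keep at absolute zero; a barrier takes in its change from starting point to saddle point. In electronic energy 22.3 kcal/mol, with zero-point energy 20.5 kcal/mol: this reaction's correction comes to -1.8 kcal/mol. Over 212 counted reactions of the class: a median of -1.8 kcal/mol, -2.0 kcal/mol to -1.3 kcal/mol for four in five. For a further reaction of the class: its electronic barrier less 1.8 kcal/mol, margin 0.5 kcal/mol: enough in at least four of five counted reactions. Here: 22.3 kcal/mol less 1.8 kcal/mol leaves 20.5 kcal/mol, against 20.5 kcal/mol computed: 0.0 kcal/mol apart, inside the margin.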